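`CN(C)[C:9]([N-:4][N+:2]#[C:7]C)=[O:1]`

How much of the new C7-O1 bond exists by the time you stand at the top of the barrier? Keep that question in mind, and begin with the drawing.

Here is the step: `CN(C)[C:9]([N-:4][N+:2]#[C:7]C)=[O:1]>>CN(C)[c:9]1[n:4][n:2][c:7](C)[o:1]1`

As drawn, from left to right, this step is a ring closure of an N-acyl nitrile imine to a 1,3,4-oxadiazole.

Read the left side atom by atom. You have a chain: O1 is double-bonded to C9, C9 is bonded to N4, N4 to N2, and N2 is triple-bonded to C7. N2 carries the formal plus charge, N4 the formal minus. C7 bears a methyl group, and C9 bears the dimethylamino group.

What has to happen? The two ends of that chain meet, and C7-O1 forms. Nothing in the chain comes apart. The product is a five-membered ring. Write that ring with alternating bonds, and C9-O1 drops to a single bond, while N4-C9 rises to a double bond. C7-N2 is drawn triple on the left, and drops to a double bond in that ring.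

You now have three things to ask. How close are the two ends at the saddle point? How much have the other bonds changed there? And what does the climb cost?

Take the distance. The optimised saddle point has C7-O1 at 2.24 Å at the transition state, and the ring has C7-O1 at 1.38 Å at the product end of the path.

Now the bonding, and a word on terms: by bond order is meant the Wiberg bond order in the IAO basis, by charge the IAO charge, at B3LYP-D3(BJ)/def2-SVP. The new bond shows a C7-O1 bond order of 0.22 at the transition state. There is your opening question answered: C7-O1 has covered 19% of the way to its product bond order. And the rest of the chain? The calculation has an N4-C9 bond order of 1.15, a C7-N2 bond order of 2.21 and a C9-O1 bond order of 1.51. Where does that place the structure between the two ends? The saddle point is early.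

What about the charges on the two atoms that meet? Begin with 0.08 e on C7 at the reactant end of the path, beside -0.55 e on O1. At the saddle point you find 0.18 e on C7 at the transition state, beside -0.52 e on O1.

Is there any intermediate to look for along the way? In the calculation, the path has a single stage.

That leaves the energy. Note the convention: what follows is enthalpy at ωB97M-V/def2-TZVP on geometries from B3LYP-D3(BJ)/def2-SVP in the gas phase wherever nothing else is named, with each barrier counted from the reactant at its lowest located minimum. How high is the climb? The step has a barrier in enthalpy above the reactant at its lowest located minimum at ωB97M-V/def2-TZVP//B3LYP-D3(BJ)/def2-SVP in the gas phase that comes to 5.5 kcal/mol. And where does it end? The ring closure finishes with a reaction energy in enthalpy between the separate, relaxed molecules of the two sides at ωB97M-V/def2-TZVP//B3LYP-D3(BJ)/def2-SVP in the gas phase that comes to -31.4 kcal/mol.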